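Let us put on the board what the forecaster could see and what it could not. It had the two structures, the list of bonds that change, the level and the medium; it had no number from the calculation. We draw the same thing: `C[CH2:7][NH:8]N.N/[CH:9]=[CH:2]\N>>C[CH2:7][CH:9](N)[CH:2](N)[NH:8]N`. Partner A is `C[CH2:7][NH:8]N`, which bears C7 and N8, and partner B is `N/[CH:9]=[CH:2]\N`, which bears C2 and C9. Reading the drawing, C7-N8 breaks, C7-C9 forms and N8-C2 forms, while C2-C9 drops to a single bond. The reacting atoms C7, N8, C2 and C9 make a ring of four atoms at the transition state.

The forecaster reasoned that nothing about the partners would make this easy. It reasoned that C7-N8 was an ordinary alkyl-nitrogen single bond and that the step could lean on neither a good leaving group nor a strong nucleophile. The forecaster thought the amino groups might help by allowing some charge separation. It judged that a suprafacial four-center exchange would still be strongly disfavored, with C7 passing through a pentacoordinate-like arrangement. The forecaster expected a barrier above typical pericyclic values. At the saddle point C7-C9 should still be long, and C7-N8 should be stretched but not yet broken. The forecaster reasoned that the bonds would be about midway between made and broken. The forecaster expected the reaction to be close to thermoneutral or mildly exothermic. The forecaster concluded that the transition state would be central.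

Now we turn to the calculation, and to the height of the step. Unless something else is named, an energy here is an electronic energy at ωB97M-V/def2-TZVP on geometries from B3LYP-D3(BJ)/def2-SVP in the gas phase, and a barrier is counted from the complex of the two partners. Our step comes out with a 94.4 kcal/mol barrier in electronic energy above the complex of the two partners at ωB97M-V/def2-TZVP//B3LYP-D3(BJ)/def2-SVP in the gas phase. The blind forecast of 68.0 kcal/mol for the barrier in electronic energy above the complex of the two partners at ωB97M-V/def2-TZVP//B3LYP-D3(BJ)/def2-SVP in the gas phase was 26.4 kcal/mol too low. Next comes a -12.2 kcal/mol reaction energy in electronic energy between the minima at the two ends of the path at ωB97M-V/def2-TZVP//B3LYP-D3(BJ)/def2-SVP in the gas phase.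

Then the geometry. The new carbon-carbon bond finishes with a C7-C9 distance of 1.54 Å at the product end of the path, and the optimised saddle point has a C7-C9 distance of 2.50 Å at the transition state. The forecast of 2.15 Å for C7-C9 was 0.35 Å too short. The bond that breaks begins with a C7-N8 distance of 1.46 Å at the reactant end of the path and stands at a C7-N8 distance of 2.02 Å at the transition state. The forecast of 2.05 Å for C7-N8 was 0.03 Å too long, which counts as a hit. The nitrogen-carbon bond that forms has an N8-C2 distance of 1.52 Å and finishes with an N8-C2 distance of 1.46 Å at the product end of the path. N8-C2 at the transition state, 1.52 Å, is shorter than C7-N8, 2.02 Å.

Where has the charge gone, and how far have the bonds come? The bond orders are of Wiberg's kind, in the IAO basis and the charges are IAO charges, at B3LYP-D3(BJ)/def2-SVP. Between the two molecules, partner A has given up 0.24 e of charge at the transition state, and partner B has taken up 0.24 e of charge at the transition state. On N8 we begin with a charge of -0.29 e on N8 at the reactant end of the path and arrive at a charge of -0.15 e on N8 at the transition state. C2 begins with a charge of -0.09 e on C2 at the reactant end of the path and carries a charge of 0.08 e on C2 at the transition state. For C9 the pair is a charge of -0.12 e on C9 at the reactant end of the path and a charge of -0.31 e on C9 at the transition state.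

On the board we now write the bonds themselves. The bond order of C7-C9 at the transition state, 0.40, is smaller than that of N8-C2, 0.87. The saddle point also carries a bond order of 0.44 for C7-N8 at the transition state and a bond order of 1.03 for C2-C9. Set against the whole change each bond makes, C7-C9 has made 40% of its change in bond order, and N8-C2 has made 88% of its change in bond order. C7-N8 has made 56% of its change in bond order. On average the three forming and breaking bonds stand at 62% of their change in bond order, with a synchronicity of 0.79 at the transition state. Along the path C7-C9 lags behind N8-C2, and along the path the bonds change in one stage. On the position of the saddle point along the path, the blind forecast that the transition state would be central does not hold: this is a late transition state.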